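I start at the reactant end of the path, with the drawn step in front of me: `COC(=O)O[C:6]1=[CH:7][C@@H:1]([B:2](OC)OC)[CH:5]=[CH:3]1>>COC(=O)O[C:6]1=[CH:3][C@H:5]([B:2](OC)OC)[CH:1]=[CH:7]1`. The molecule has a five-membered carbon ring. I read the left side atom by atom. C1 carries one hydrogen and the dimethoxyboryl group, bonded through B2. C1 has two ring neighbours, C5 and C7. C6 carries the oxygen of the methyl carbonate group. C3, C5 and C7 each carry one hydrogen. The double bonds on this side are C6-C7 and C5-C3, and the single bond C3-C6 joins them. Now the right side. B2 stands on C5, and C1 carries only its hydrogen. C6 keeps its oxygen. The double bonds there are C1-C7 and C3-C6.

The step drawn here, read from left to right, is a [1,5]-sigmatropic shift of a boryl group around a cyclopentadiene ring. The two sides of this step are mirror images of one molecule, which a drawing without stereo marks does not show: the step is degenerate.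

I will follow the bonds through their orders, and I fix the meaning at once: the bond orders are of Wiberg's kind, in the IAO basis. Now I list what has to change. B2-C5 forms. B2-C1 breaks. C5-C3 drops to a single bond. C6-C7 drops to a single bond. C1-C7 rises to a double bond. C3-C6 rises to a double bond. So B2 passes from C1 to its ring neighbour C5. I commit to that reading of the drawing and move on.

I need one scale for the energies. What follows is electronic energy at B3LYP-D3(BJ)/def2-SVP in the gas phase wherever nothing else is named, with each barrier counted from the minimum at the reactant end of the path.

Where does the transition state lie? The transition state comes at 49% of the stretch of the path in which the bonds change. How far have the bond changes come at that spot? Judged by how far the bond changes have come at the transition state, 49% on average (under 40% early, over 60% late), the transition state is central; the per cent of the stretch says where it lies on the way, which is another measure. I look there at B2 and the two ring carbons it binds, C1 and C5. At 49% of the stretch of the path in which the bonds change the electronic energy at B3LYP-D3(BJ)/def2-SVP in the gas phase is 13.0 kcal/mol above the minimum at the reactant end of the path, with B2-C5 at 1.82 Å (bond order 0.48), B2-C1 at 1.82 Å (0.48). How high is the climb? The calculation gives a barrier of 13.0 kcal/mol in electronic energy above the minimum at the reactant end of the path at B3LYP-D3(BJ)/def2-SVP in the gas phase. Beside it stands a barrier of 14.1 kcal/mol in electronic energy above the minimum at the reactant end of the path at ωB97M-V/def2-TZVP//B3LYP-D3(BJ)/def2-SVP in the gas phase. Along the path the bonds change in one stage.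

I go on along the path and look at B2-C5 and B2-C1 once more. At 100% of the stretch of the path in which the bonds change the electronic energy at B3LYP-D3(BJ)/def2-SVP in the gas phase is 1.8 kcal/mol above the minimum at the reactant end of the path, with B2-C5 at 1.62 Å (bond order 0.83), B2-C1 at 2.33 Å (0.09). The point at 100% of that stretch is not the path's end: its energy stands 2.0 kcal/mol above the minimum at the product end of the path. The step has a reaction energy in electronic energy between the minima at the two ends of the path at B3LYP-D3(BJ)/def2-SVP in the gas phase that comes to -0.2 kcal/mol.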